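`F[C:4]1=[CH:9][C:3](=[O:8])[C:2](=[O:7])[O:1]1`

In the reactant, the groups around the reacting atoms can be read straight off the drawing: C2 carries the exocyclic oxygen O7 and stands between the ring oxygen O1 and C3, C3 carries the exocyclic oxygen O8, and the fluorine sits on C4, which is bonded to O1 and, by a double bond, to C9. The ring itself has five members. The step under discussion is `F[C:4]1=[CH:9][C:3](=[O:8])[C:2](=[O:7])[O:1]1>>F[C:4]([CH:9]=[C:3]=[O:8])=[O:1].[C-:2]#[O+:7]`. The step drawn here, read from left to right, is a loss of carbon monoxide from a furan-2,3-dione to an alpha-oxoketene. Two bonds break, O1-C2 and C2-C3, so C2 leaves with O7 as the small fragment. As drawn on the right, O1-C4 rises to a double bond, C3-C9 rises to a double bond, C2-O7 rises to a triple bond, and C9-C4 drops to a single bond.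

From the structures alone, one would expect C2-C3 to stretch first, since a bond joining two carbonyl carbons should be weak. The forecaster reasoned that O1-C2 would keep its ester-type conjugation for longer and would break second. The forecaster concluded that the path should still run in one stage with no intermediate shelf. One would also expect a central transition state. The forecaster judged the barrier from the heating that such rings should need.

The calculation now takes over from the drawing. What follows is electronic energy at B3LYP-D3(BJ)/def2-SVP in the gas phase wherever nothing else is named, with each barrier counted from the minimum at the reactant end of the path. Bond orders are Wiberg bond orders in the IAO basis. On the climb, the bonds to look at are the two that hold C2 in the ring, O1-C2 and C2-C3: 26% into the stretch of the path in which the bonds change, the electronic energy at B3LYP-D3(BJ)/def2-SVP in the gas phase stands at 11.9 kcal/mol above the minimum at the reactant end of the path; O1-C2 is 1.92 Å long (bond order 0.37), C2-C3 is 1.66 Å long (0.76).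

Where does the transition state lie? The transition state comes at 46% of the stretch of the path in which the bonds change. The climb comes out as a barrier of 14.6 kcal/mol in electronic energy above the minimum at the reactant end of the path at B3LYP-D3(BJ)/def2-SVP in the gas phase. Beside it stands a barrier of 14.2 kcal/mol in electronic energy above the minimum at the reactant end of the path at ωB97M-V/def2-TZVP//B3LYP-D3(BJ)/def2-SVP in the gas phase. The blind forecast of 30.0 kcal/mol for the barrier in electronic energy above the minimum at the reactant end of the path at B3LYP-D3(BJ)/def2-SVP in the gas phase came out 15.4 kcal/mol too high. As to position along the path, the blind forecast that the transition state would be central does not hold: judged by how far the bond changes have come, the transition state is late.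

Do O1-C2 and C2-C3 change together or one after the other? O1-C2 reaches half of its change at 20% of the stretch of the path in which the bonds change, and C2-C3 reaches half of its change at 50% of that stretch. The blind forecast that C2-C3 would change before O1-C2 along the path does not hold: along the path C2-C3 lags behind O1-C2.

On the descent, the atoms to look at are again O1, C2 and C3: 77% into the stretch of the path in which the bonds change, the electronic energy at B3LYP-D3(BJ)/def2-SVP in the gas phase stands at 9.8 kcal/mol above the minimum at the reactant end of the path; O1-C2 is 2.39 Å long (bond order 0.08), C2-C3 is 2.34 Å long (0.15). The point at 77% of that stretch is not the path's end: its energy stands 7.1 kcal/mol above the minimum at the product end of the path. The calculation gives a reaction energy of 2.7 kcal/mol in electronic energy between the minima at the two ends of the path at B3LYP-D3(BJ)/def2-SVP in the gas phase. The blind forecast that the path would run in one stage holds: the path has a single stage. With the geometries unchanged, a better level, ωB97M-V/def2-TZVP, gives this step a reaction energy of -3.5 kcal/mol. In electronic energy the step is therefore downhill, not uphill.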